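The forecaster thought first of a shift of the aminovinyl group, in which the cumulated reactant would give a conjugated product. What do the drawn structures themselves say? The reactant is `C=[C:5](N)[C:3](C)(N)[CH:2]=[C:1]=O` and the product is `C=[C:5](N)[C:1](=O)/[CH:2]=[C:3](/C)N`. In the reactant C5 is bonded to C3, a carbon that also bears a methyl group, an amino group and C2. C5 carries an amino group of its own and a terminal methylene. C1 bears the oxygen and is double-bonded to C2. Between the two pictures C5-C3 breaks and C1-C5 forms. The reacting atoms C5, C3, C2 and C1 make up a ring of four atoms at the transition state.

What would have to be known to place a barrier on this? The forecaster reasoned that the amino group on C3 should ease the release of that carbon, because its nitrogen lone pair could support an iminium-like centre while the oxygen end would take up electron density. The forecaster judged that C5 would be a poor nucleophile toward C1, since an enamine should react at its methylene carbon instead. The forecaster argued that a shift of this kind should be intrinsically difficult, but that the polarisation from the amino groups and the ketene should bring the barrier down. On geometry, the forecaster pictured a polar transition state in which both changing bonds would be long. On position, the forecaster reasoned that the step should release energy while the bond reorganisation should be of the tight sigmatropic kind, and it thought the transition state would therefore be central.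

What does the saddle point look like? For the two distances the calculation gives C5-C3 at 2.09 Å and C1-C5 at 1.94 Å at the transition state. A distance alone says nothing about bonding, and a definition is needed for that: by bond order is meant the Wiberg bond order in the IAO basis, by charge the IAO charge, at B3LYP-D3(BJ)/def2-SVP on the data set's geometries. With that definition the calculation gives a C5-C3 bond order of 0.39 at the transition state and a C1-C5 bond order of 0.44. How far has each bond come? On the bond that breaks: C5-C3 stands at 59% of its change in bond order. On the bond that forms: C1-C5 stands at 44% of its change in bond order. On the pair: the two forming and breaking bonds have made 52% of their change in bond order on average. What of the other two bonds of the ring? There the calculation gives a C1-C2 bond order of 1.55 and a C3-C2 bond order of 1.04. Where does the charge sit? The calculation gives a charge of 0.25 e on C3, a charge of 0.36 e on C1 and a charge of -0.01 e on C5.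

Now the energies, and a convention has to be fixed beforehand: barriers are counted from the reactant as the data set optimised it on its own; unless something else is named they are given in electronic energy, in the gas phase, at B3LYP-D3/TZVP. Bond orders and charges are ours, at B3LYP-D3(BJ)/def2-SVP on the geometries of the RGD1 data set; the energies are that set's own, at B3LYP-D3/TZVP; the set assigned the saddle point to this reaction with a trained classifier, and it reports no path followed from it at a DFT level. The data set lists this step in the opposite direction: the side told here as the reactant is the one that it lists as the product, and the barrier told here is counted from the data set's own energies of the saddle point and of that side. How high is the climb? The calculation gives a 46.0 kcal/mol barrier in electronic energy at B3LYP-D3/TZVP in the gas phase (above the reactant as the data set optimised it on its own). What separates the two sides? The calculation gives a reaction energy in electronic energy at B3LYP-D3/TZVP in the gas phase (between the molecules of the two sides, each as the data set optimised it on its own) that comes to -21.7 kcal/mol. And the way back? For that the calculation gives a 67.7 kcal/mol reverse barrier in electronic energy at B3LYP-D3/TZVP in the gas phase (above the product as the data set optimised it on its own).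

The verdicts come item by item. On the barrier: the blind forecast of 28.0 kcal/mol for the barrier in electronic energy at B3LYP-D3/TZVP in the gas phase (above the reactant as the data set optimised it on its own) lies 18.0 kcal/mol under the calculated value. On the bond that breaks: the blind forecast of 2.15 Å for C5-C3 at the transition state is 0.06 Å longer than the calculated value and counts as a hit. On the bond that forms: the forecast of 2.20 Å for C1-C5 is 0.26 Å longer than the calculated value. On the position of the transition state: the blind forecast that the transition state would be central holds: the saddle point is central.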